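`COc1ccc([C:5]2=[CH:6][CH2:3][O:7][C:8](=O)[C@@H:9]2C)cc1`

C5 carries the para-methoxyphenyl group and bears the ring double bond to C6. Its other ring neighbour, C9, carries a methyl group and one hydrogen, and it is the stereocentre of the molecule as drawn. C9 is also bonded to C8, the carbonyl carbon of a cyclic ester. The ring oxygen O7 links C8 to C3, a methylene carbon, and C3 is bonded to C6, which completes the ring. So the ring has six atoms: C5, C6, C3, O7, C8, C9.

The step as drawn: `COc1ccc([C:5]2=[CH:6][CH2:3][O:7][C:8](=O)[C@@H:9]2C)cc1>>COc1ccc(/[C:5]([CH:6]=[CH2:3])=[CH:9]/C)cc1.O=[C:8]=[O:7]`.

On the right-hand side there is no lactone ring. Carbon dioxide, `O=[C:8]=[O:7]`, stands beside the open-chain diene `[CH2:3]=[CH:6]/[C:5](=[CH:9]\C)c1ccc(OC)cc1`. Tracing the atoms: C8 leaves with O7 and with the carbonyl oxygen it already bears. That takes two breaks: C9-C8 breaks and C3-O7 breaks. O7-C8 rises to a double bond, which gives that carbon its two double bonds to oxygen. The four carbons that remain form the chain C3, C6, C5, C9. C6-C3 rises to a double bond, C9-C5 rises to a double bond, and C5-C6 drops to a single bond. Every bond of the ring is on this list, all in the same step. The aryl group stays on C5, now an inner carbon of the diene, and the methyl group stays on C9, now at one end of it. C3 is the methylene carbon at the other end. C9 keeps its hydrogen and is no longer a stereocentre.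

How high is the barrier to all this?

Each number in a solvent rests on single points at the gas-phase geometries, in electronic energy at B3LYP-D3(BJ)/def2-SVP, and is set against the gas phase; the barrier is counted from the minimum at the reactant end of the path; up to 0.5 kcal/mol counts as about the same.

The calculation finds a barrier of 40.9 kcal/mol in the gas phase for this loss of carbon dioxide.

With the conductor-like model, acetonitrile lowers the barrier by 3.3 kcal/mol; toluene lowers it by 1.6 kcal/mol.

With SMD, acetonitrile lowers the barrier by 2.2 kcal/mol; toluene lowers it by 0.9 kcal/mol.

Between the conductor-like model and SMD the barrier differs most for acetonitrile: by 1.1 kcal/mol, SMD's being the higher.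

The charges are IAO charges.

The labelled atoms are the ring atoms as drawn, C3, C5, C6, C8, C9 and O7: at them C9-C8 and C3-O7 break, C9-C5, C6-C3 and O7-C8 rise to double bonds, and C5-C6 drops to a single bond.

The labelled atoms bear 0.32 e more charge, whatever its sign, at the transition state than at the reactant end of the path.

Take 100 steps computed alike whose labelled atoms bear over 0.10 e more charge, signs aside, at the transition state: acetonitrile in the conductor-like model lowers the barrier in 64 of them, leaves it about the same in 20 and raises it in 16; this step is among the 64 with the lower barrier; in SMD acetonitrile lowers this step's barrier.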